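`C[S:6]Cc1ccoc1.CO[CH2:7][Br:1]`

The forecaster thought straight away of the oxygen attached directly to C7. Look for it yourself in the reaction as drawn: `C[S:6]Cc1ccoc1.CO[CH2:7][Br:1]>>CO[CH2:7][S@@+:6](C)Cc1ccoc1.[Br-:1]`. As drawn, from left to right, this step is a bimolecular alkylation of a sulfide by an alkyl halide to a sulfonium salt. Partner A is `C[S:6]Cc1ccoc1`, which bears S6, and partner B is `CO[CH2:7][Br:1]`, which bears Br1 and C7.

Now read the drawing with me. In partner A, S6 carries a methyl group and a methylene group, and that methylene group leads on to a ring. How big is that ring? It has five atoms, one of them an oxygen. In partner B, C7 carries two hydrogens, Br1 and the oxygen of the methoxy group. Which bonds change? S6-C7 forms and C7-Br1 breaks. On the right-hand side S6 carries three carbon groups, and Br1 stands alone as the anion.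

So what did the forecaster do with that oxygen? It reasoned that a lone pair on the oxygen would ease any positive charge that developed at C7 while Br1 departed. The forecaster pictured a cation-like transition state, with C7-Br1 stretching out while S6 was still some way off. The forecaster argued that bromide was a good leaving group and that the polar medium would help the separating charges. From all this it expected a low barrier. The forecaster assumed that the step would run downhill, and that the transition state should therefore sit early on the path. And the two lengths? The forecaster expected C7-Br1 to be stretched well beyond a normal single bond. It expected S6-C7 to stay clearly longer than in the product. The bond to bromine should be the longer of the two, since the forecaster thought the methoxy group would let bromide leave ahead of the sulfur.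

Hold those expectations in your mind and turn to the calculation. What kind of point do you reach at the top of the path? The optimised structure has a single imaginary frequency of 160i cm-1, and the path runs in one stage.

How do the two sides compare, and how high is the climb? Energies are given in electronic energy at ωB97M-V/def2-TZVP//B3LYP-D3(BJ)/ma-def2-SVP (with p functions on hydrogen) in a conductor-like polarizable continuum model of acetonitrile, unless something else is named, and a barrier is counted from the separated molecules; the geometries were optimised in that medium too. Take the two sides to begin with: between them stands a reaction energy of -2.7 kcal/mol in electronic energy between the separate, relaxed molecules of the two sides at ωB97M-V/def2-TZVP//B3LYP-D3(BJ)/ma-def2-SVP (with p functions on hydrogen) in a conductor-like polarizable continuum model of acetonitrile. Now the climb. One figure for it is a 2.2 kcal/mol barrier in electronic energy above the separated molecules at B3LYP-D3(BJ)/ma-def2-SVP (with p functions on hydrogen) in a conductor-like polarizable continuum model of acetonitrile. The second figure is a 7.2 kcal/mol barrier in electronic energy above the separated molecules at ωB97M-V/def2-TZVP//B3LYP-D3(BJ)/ma-def2-SVP (with p functions on hydrogen) in a conductor-like polarizable continuum model of acetonitrile. The blind forecast of 9.0 kcal/mol for the barrier in electronic energy above the separated molecules at ωB97M-V/def2-TZVP//B3LYP-D3(BJ)/ma-def2-SVP (with p functions on hydrogen) in a conductor-like polarizable continuum model of acetonitrile was 1.8 kcal/mol too high, which counts as a hit.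

What is that climb made of? Split the transition state into its two partners and you can see. The 0.1 kcal/mol of electronic energy to distort partner A, the 11.5 kcal/mol of electronic energy to distort partner B and the electronic interaction energy of -9.4 kcal/mol between them add up to the barrier of 2.2 kcal/mol in electronic energy above the separated molecules at B3LYP-D3(BJ)/ma-def2-SVP (with p functions on hydrogen) in a conductor-like polarizable continuum model of acetonitrile.

What about the frontier orbitals? Partner A has the HOMO of partner A at -6.3 eV at B3LYP-D3(BJ)/ma-def2-SVP (with p functions on hydrogen), and partner B has the LUMO of partner B at -0.9 eV at B3LYP-D3(BJ)/ma-def2-SVP (with p functions on hydrogen). The gap from the HOMO of partner B to the LUMO of partner A at B3LYP-D3(BJ)/ma-def2-SVP (with p functions on hydrogen), 7.5 eV, is larger than the gap from the HOMO of partner A to the LUMO of partner B at B3LYP-D3(BJ)/ma-def2-SVP (with p functions on hydrogen), 5.5 eV.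

Now look at the bonds themselves. Partner B enters with C7-Br1 measuring 2.08 Å at the reactant end of the path. At the saddle point the calculation has C7-Br1 measuring 2.77 Å at the transition state. The forecast of 2.58 Å for C7-Br1 was 0.19 Å too short. On the sulfur side, the optimised structure has S6-C7 measuring 2.70 Å. The forecast of 2.45 Å for S6-C7 was 0.25 Å too short. At the other end of the path comes S6-C7 measuring 1.89 Å at the product end of the path. Back at the saddle point, the three atoms S6, C7 and Br1 enclose an angle S6-C7-Br1 of 156° at the transition state.

How far have the bonds come? Charges are IAO charges and bond orders are Wiberg bond orders in the IAO basis, at B3LYP-D3(BJ)/ma-def2-SVP (with p functions on hydrogen). At the saddle point you find S6-C7 with a bond order of 0.25 at the transition state and C7-Br1 with a bond order of 0.26. S6-C7 stands at 27% of its change in bond order, and C7-Br1 stands at 70% of its change in bond order. The two forming and breaking bonds have made 49% of their change in bond order on average. At the transition state, C7-Br1 is further along than S6-C7.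

Where, then, does this place the saddle point on the path? The blind forecast that the transition state would be early does not hold: the saddle point is central.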